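`N#CC/[CH:2]=[S+:9]/[O-:3].FC(F)(F)[C:7]#[CH:4]>>N#CC[C@@H:2]1[S:9][O:3][CH:4]=[C:7]1C(F)(F)F`

`N#CC/[CH:2]=[S+:9]/[O-:3].CC(C)(C)[C:7]#[CH:4]>>CC(C)(C)[C:7]1=[CH:4][O:3][S:9][C@@H:2]1CC#N`

Read from left to right, both reactions drawn here are of one class: each is a 1,3-dipolar cycloaddition of a sulfine (a thiocarbonyl oxide) to an alkyne.

Common to both reactions is the sulfine. Its C2 carries a hydrogen and a cyanomethyl group and is double-bonded to S9; S9 bears the formal positive charge and is singly bonded to O3, which bears the formal negative charge. Its partner in each case is a terminal alkyne, with a triple bond joining C7 to C4 and a hydrogen on C4. In the trifluoromethyl member and in the tert-butyl member alike, two new bonds form: C2-C7 and O3-C4. C2-S9 drops to a single bond, and C7-C4 is drawn as a double bond in the product. No bond is drawn as breaking outright. The one group that differs stands on C7, an atom that gains a bond in the reaction: a trifluoromethyl group in the trifluoromethyl member, a tert-butyl group in the tert-butyl member. Each product is a neutral five-membered ring running C2, S9, O3, C4, C7 and back to C2. In that ring sulfur is bonded to oxygen, the cyanomethyl group stays on C2, and the varied group stays on C7.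

The numbers compared are electronic energies in the gas phase; at 1.0 kcal/mol or less a gap counts as too close to call; one set of geometries, from B3LYP-D3(BJ)/def2-SVP, serves both levels; both members' barriers are counted from the separated molecules. The barriers at B3LYP-D3(BJ)/def2-SVP are 5.6 kcal/mol for the trifluoromethyl member and 13.7 kcal/mol for the tert-butyl member; between the two lies a gap of 8.1 kcal/mol, the trifluoromethyl member being the lower. At B3LYP-D3(BJ)/def2-TZVP one finds a barrier of 14.3 kcal/mol for the trifluoromethyl member and of 21.5 kcal/mol for the tert-butyl member; the gap is 7.2 kcal/mol, and the lower barrier is the trifluoromethyl member's. The change from B3LYP-D3(BJ)/def2-SVP to B3LYP-D3(BJ)/def2-TZVP moves the trifluoromethyl member's barrier by +8.7 kcal/mol and the tert-butyl member's by +7.8 kcal/mol; the gap, the tert-butyl member's barrier less the trifluoromethyl member's, goes from +8.1 kcal/mol to +7.2 kcal/mol: a move of 0.9 kcal/mol. Among 562 counted pairs that 457 reactions of the class form, the same change of level moves a barrier by 8.1 kcal/mol in the median and a pair's gap by 0.6 kcal/mol, sizes without sign; eight of ten gaps move by 1.0 kcal/mol or less; counted over the 276 pairs whose gap is called at B3LYP-D3(BJ)/def2-SVP: the same order at B3LYP-D3(BJ)/def2-TZVP in 217, the other order in none, too close to call in 59; the count takes in this pair too. Should a further pair of this class come up, the gap at B3LYP-D3(BJ)/def2-SVP stands for the gap at B3LYP-D3(BJ)/def2-TZVP, give or take 1.0 kcal/mol in eight cases of ten; a single barrier is another matter: its median move, 8.1 kcal/mol, is at least twice the gap's, 0.6 kcal/mol; the 1.0 kcal/mol comes from the spread of the gaps' moves and says nothing of the error of either level. This pair's gap moves by 0.9 kcal/mol, within the allowance of 1.0 kcal/mol; and the order stands: the lower barrier is the trifluoromethyl member's at B3LYP-D3(BJ)/def2-SVP and at B3LYP-D3(BJ)/def2-TZVP.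

How often such an estimate holds was counted on some computed cases of the class; for further cases it may hold less often.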